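All the forecaster could see were the drawn structures and the list of bonds that change. It saw no number of the calculation. I begin where it began, with the reaction as drawn: `N#[C:5][CH:9]=[C:4]=[CH2:3].O[NH2:8]>>[CH3:3][C:4]#[CH:9].N#[C:5][NH:8]O`. Partner A is `[NH2:8]O`, which bears H8 and N8, and partner B is `[CH2:3]=[C:4]=[CH:9][C:5]#N`, which bears C3, C4, C5 and C9.

I read the labels. C5 is the nitrile carbon, bonded to C9 of the allene. N8 bears H8 and the hydroxyl group. Two bonds form, C3-H8 and N8-C5. Two break, H8-N8 and C9-C5. C3-C4 drops to a single bond. C4-C9 ends as a triple bond. So the cyano group passes from carbon to nitrogen while H8 travels to the methylene end, C3. Six atoms make up the reacting ring: H8, N8, C5, C9, C4 and C3.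

Now the forecaster's reasoning. The forecaster reasoned that C9-C5 would be the hard part. It reasoned that a short, strong, conjugated bond would resist attack by nitrogen. The forecaster mistakenly judged that N8 would be a weak nucleophile, weaker still for the hydroxyl group on it, when hydroxylamine is in fact a good nucleophile, a textbook case of the α-effect. The forecaster assumed that the exchange would be roughly balanced in energy, and that no driving force would help. The forecaster concluded that this step would be a costly one.

The forecaster reasoned that N8-C5 would have to be substantially formed before C9-C5 could let go. It expected H8 to be clearly on its way off N8. The forecaster thought that the breaking bonds would dominate and that the forming bonds would be largely in place. It concluded that the transition state would be late.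

I turn to the calculation. What follows is electronic energy at ωB97M-V/def2-TZVP on geometries from B3LYP-D3(BJ)/def2-SVP in the gas phase wherever nothing else is named, with each barrier counted from the complex of the two partners. I take the climb first. The barrier in electronic energy above the complex of the two partners in the gas phase, always with the saddle point and the minima on both sides as optimised at B3LYP-D3(BJ)/def2-SVP, comes to 64.9 kcal/mol at B3LYP-D3(BJ)/def2-SVP, 73.6 kcal/mol at M06-2X/def2-TZVP and 74.6 kcal/mol at ωB97M-V/def2-TZVP. The blind forecast of 48.0 kcal/mol for the barrier in electronic energy above the complex of the two partners at ωB97M-V/def2-TZVP//B3LYP-D3(BJ)/def2-SVP in the gas phase came out 26.6 kcal/mol too low.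

Now the two partners at the saddle point. The electronic distortion energy of partner A at B3LYP-D3(BJ)/def2-SVP in the gas phase, 54.9 kcal/mol, is larger than that of partner B, 53.1 kcal/mol. Against both stands an electronic interaction energy of -51.0 kcal/mol between the two distorted partners at the transition state at B3LYP-D3(BJ)/def2-SVP in the gas phase. The frontier orbitals come next. The gap from the HOMO of partner B to the LUMO of partner A at B3LYP-D3(BJ)/def2-SVP, 9.5 eV, is larger than the gap from the HOMO of partner A to the LUMO of partner B at B3LYP-D3(BJ)/def2-SVP, 5.3 eV.

I move to the geometry, and to the new bond at C5. The optimised saddle point has N8-C5 measuring 1.48 Å at the transition state, against N8-C5 measuring 1.34 Å at the product end of the path. The blind forecast of 1.55 Å for N8-C5 at the transition state came out 0.07 Å too long, which counts as a hit.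

Next I ask about H8-N8. The path has H8-N8 measuring 1.02 Å at the reactant end of the path and then H8-N8 measuring 1.51 Å at the transition state. The forecast of 1.34 Å for H8-N8 came out 0.17 Å too short. The saddle point also has C3-H8 measuring 1.31 Å and C9-C5 measuring 1.62 Å.

I need a yardstick for the bonds. The bond orders are of Wiberg's kind, in the IAO basis and the charges are IAO charges, at B3LYP-D3(BJ)/def2-SVP. Charge moves between the partners. Partner A has given up 0.26 e of charge at the transition state, and partner B has taken up 0.26 e of charge at the transition state.

What does the motion over the saddle look like? The structure carries a single imaginary frequency of 1338i cm-1. H8-N8 makes up 54% of the stretching of the four forming and breaking bonds in the imaginary mode, and C3-H8 makes up 45% of the stretching of the four forming and breaking bonds in the imaginary mode. Along the path H8-N8 and C3-H8 change together. Along the path the bonds change in one stage, and along the path H8-N8 changes before C9-C5.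

How far has each bond come? N8-C5 has covered 76% of the way to its product bond order at the transition state, and H8-N8 has covered 65% of the way to its product bond order. C3-H8 has covered 54% of the way to its product bond order, and C9-C5 has covered 31% of the way to its product bond order. On average the four forming and breaking bonds stand at 56% of their change in bond order. The step has a synchronicity of 0.83 at the transition state. The blind forecast that the transition state would be late does not hold: the transition state is central.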